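`C/[C:5](=[CH:1]/[C:4](c1ccccc1Cl)=[O:9])[O:6][CH:7]=O`

Let us look at what we have on the board. C5 carries a methyl group and the oxygen O6, and O6 carries the formyl group whose carbon is C7. C1 is the vinylic carbon between C5 and C4, with one hydrogen on it. C4 carries a benzene ring with a chlorine next to the point of attachment, and C4 is also the carbonyl carbon of O9. The step as drawn is `C/[C:5](=[CH:1]/[C:4](c1ccccc1Cl)=[O:9])[O:6][CH:7]=O>>C[C:5](/[CH:1]=[C:4](/c1ccccc1Cl)[O:9][CH:7]=O)=[O:6]`. Reading across, we see O9-C7 form and O6-C7 break. C4-C1 rises to a double bond and C5-O6 rises to a double bond, while O9-C4 drops to a single bond and C1-C5 drops to a single bond.

The step drawn here, read from left to right, is a 1,5-shift of an acyl group between the two oxygens of an enol ester of a 1,3-dicarbonyl compound.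

The forecaster pictured O9 attacking the electrophilic carbon C7. The forecaster reasoned that this transfer should run like an addition followed by an elimination at C7. It reasoned that C7 should tolerate a tetrahedral-like geometry. The forecaster concluded that O9-C7 would change before O6-C7. It expected a path in two stages, with attack and then departure. The forecaster judged that a step so close to thermoneutral should have its transition state near the middle of the path. The forecaster also expected a moderate barrier for a shift of this kind.

Now we follow C7 along the path. For everything that comes next on the board, energies are given in electronic energy at B3LYP-D3(BJ)/def2-SVP in the gas phase, unless something else is named, and a barrier is counted from the minimum at the reactant end of the path. The bond orders are of Wiberg's kind, in the IAO basis and the charges are IAO charges.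

Take C7 with its two oxygens, O9 on one side and O6 on the other: at 3% of the stretch of the path in which the bonds change the electronic energy at B3LYP-D3(BJ)/def2-SVP in the gas phase is 1.8 kcal/mol above the minimum at the reactant end of the path, with O9-C7 at 2.33 Å (bond order 0.07), O6-C7 at 1.39 Å (0.95).

Where does the transition state lie? The transition state lies at 53% of the stretch of the path in which the bonds change. As for that position, the blind forecast that the transition state would be central holds: judged by how far the bond changes have come, the transition state is central.

How high does the transition state stand? The climb comes out as a 10.5 kcal/mol barrier in electronic energy above the minimum at the reactant end of the path at B3LYP-D3(BJ)/def2-SVP in the gas phase. Beside it stands a 12.1 kcal/mol barrier in electronic energy above the minimum at the reactant end of the path at ωB97M-V/def2-TZVP//B3LYP-D3(BJ)/def2-SVP in the gas phase. The blind forecast of 24.0 kcal/mol for the barrier in electronic energy above the minimum at the reactant end of the path at B3LYP-D3(BJ)/def2-SVP in the gas phase was 13.5 kcal/mol too high.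

Do O9-C7 and O6-C7 change together or one after the other? O9-C7 reaches half of its change at 51% of the stretch of the path in which the bonds change, and O6-C7 reaches half of its change at 54% of that stretch. The blind forecast that O9-C7 would change before O6-C7 along the path stays open: the calculation does not settle it.

How many stages does the path have? The forecast that the path would run in two stages does not hold: the path has a single stage.

We come back to C7 with its two oxygens, O9 and O6: at 100% of the stretch of the path in which the bonds change the electronic energy at B3LYP-D3(BJ)/def2-SVP in the gas phase is 2.1 kcal/mol above the minimum at the reactant end of the path, with O9-C7 at 1.40 Å (bond order 0.94), O6-C7 at 2.33 Å (0.08). For the whole step, the calculation gives a reaction energy of 0.3 kcal/mol in electronic energy between the minima at the two ends of the path at B3LYP-D3(BJ)/def2-SVP in the gas phase.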